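At the reactant end of the path stands `O1[C@@H]2[C@H]1[CH2:7][C@@H:2]2[OH:8]`, with every bond still as drawn. The molecule is made of two fused rings: a three-membered ring that holds the ether oxygen, and a four-membered carbon ring. C2 and C7 are neighbours in the four-membered ring. C2 carries the hydroxyl group, made of O8 and H8, and C7 is the methylene carbon.

The product is `O1[C@@H]([CH:2]=[O:8])[C@H]1[CH3:7]`. The three-membered ring is still there, and the four-membered ring is gone. Reading one structure against the other gives the list of changes. C2-C7 breaks, which opens the carbon ring. O8-H8 breaks, and C7-H8 forms, so the hydrogen passes from the oxygen to the methylene carbon, which becomes a methyl group. O8-C2 rises to a double bond, and C2 ends as the carbon of an aldehyde group.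

The atoms that take part are C2, C7, H8 and O8, and they make up a ring of four atoms at the transition state. Three things are open. Where on the path does the transition state lie? How do the three bonds stand there? How high is the barrier?

Two conventions are needed to read what comes next. On bonding, bond orders are Wiberg bond orders in the IAO basis. On energies, unless something else is named, an energy here is an electronic energy at B3LYP-D3(BJ)/def2-SVP in the gas phase, and a barrier is counted from the minimum at the reactant end of the path.

Do the changes run as one event, or is there a pause between them? The calculation finds that along the path the bonds change in one stage.

Where is the top of the path, and what does the ring of four atoms look like there? The things to look at are the place of H8 between O8 and C7, and the opening ring bond. The calculation gives that at 39% of the stretch of the path in which the bonds change the electronic energy at B3LYP-D3(BJ)/def2-SVP in the gas phase is 77.2 kcal/mol above the minimum at the reactant end of the path, with C7-H8 at 1.55 Å (bond order 0.21), O8-H8 at 1.29 Å (0.27), C2-C7 at 2.00 Å (0.43).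

Is this point the saddle point itself? By the calculation, the transition state comes at 39% of the stretch of the path in which the bonds change. As for its character, judged by how far the bond changes have come, the transition state is central.

How does the new bond to hydrogen compare there with the two bonds that are given up? For the hydroxyl bond, the calculation finds that O8-H8 is further along than C7-H8 at the transition state. For the ring bond, at the transition state, C2-C7 is further along than C7-H8.

Where does each bond pass the middle of its own change? According to the calculation, O8-H8 reaches half of its change at 31% of the stretch of the path in which the bonds change, and C2-C7 reaches half of its change at 37% of that stretch. For the new bond, C7-H8 reaches half of its change at 54% of that stretch.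

What is left to do on the product side of the top? The place to look is again H8, now next to C7, and the gap between C2 and C7. The calculation gives that at 77% of the stretch of the path in which the bonds change the electronic energy at B3LYP-D3(BJ)/def2-SVP in the gas phase is 39.0 kcal/mol above the minimum at the reactant end of the path, with C7-H8 at 1.08 Å (bond order 0.76), O8-H8 at 1.76 Å (0.01), C2-C7 at 2.09 Å (0.09).

How high, then, is the climb? For the path itself the calculation gives a barrier of 77.2 kcal/mol in electronic energy above the minimum at the reactant end of the path at B3LYP-D3(BJ)/def2-SVP in the gas phase. On the same geometries, the second method gives a barrier of 78.8 kcal/mol in electronic energy above the minimum at the reactant end of the path at ωB97M-V/def2-TZVP//B3LYP-D3(BJ)/def2-SVP in the gas phase.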